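Let us put the two molecules on the board, the same pair for both paths. Take `Br[C:5]#[N+:2][O-:1]`: C5 carries the bromine and has a triple bond to N2, and N2 is bonded to O1, with the positive formal charge on N2 and the negative one on O1. That gives us three atoms in a row, with a carbon at one end and an oxygen at the other. Then take `COC(=O)[C:9](Br)=[CH2:8]`: C8 is a bare methylene end, C9 carries a bromine and the ester group, and a double bond joins the two. The three-atom unit has two ends and the double bond has two ends, so there are two ways to lay one on the other. That is the whole fork.

On one path the oxygen goes to the methylene end: `Br[C:5]#[N+:2][O-:1].COC(=O)[C:9](Br)=[CH2:8]>>COC(=O)[C@@:9]1(Br)[C:5](Br)=[N:2][O:1][CH2:8]1`. C5-C9 forms and O1-C8 forms, and the product is `COC(=O)[C@:9]1(Br)[CH2:8][O:1][N:2]=[C:5]1Br`. The carbon with the bromine and the ester group is now bonded to C5, and we call this the substituted carbon at carbon path. On the other path the pairing is swapped: `Br[C:5]#[N+:2][O-:1].COC(=O)[C:9](Br)=[CH2:8]>>COC(=O)[C@@:9]1(Br)[O:1][N:2]=[C:5](Br)[CH2:8]1`. C5-C8 forms and O1-C9 forms, and the product is `COC(=O)[C@]1(Br)CC(Br)=NO1`. Here that same carbon is bonded to oxygen, and this is the substituted carbon at oxygen path.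

Both drawn products have a five-membered ring holding C5, N2, O1, C8 and C9. In both, two bonds form and C8-C9 drops to a single bond, and the triple bond between C5 and N2 is drawn as a double bond in each product. Both transition states have the same outline as well: the reacting atoms form a ring of five atoms, and the ester carbonyl group is s-cis to the reacting C8-C9 double bond.

So what do we want to know? How far has each new bond come at each saddle point? How high does each saddle point stand? Which of the two has the lower barrier, and by how much? And where do the two transition states differ?

We need a yardstick for the bonds: by bond order is meant the Wiberg bond order in the IAO basis, by charge the IAO charge, at B3LYP-D3(BJ)/def2-SVP. Take the substituted carbon at carbon path to its saddle point, where the new bonds run from C5 to C9 and from O1 to C8. C5-C9 stands at 25% of its change in bond order at the transition state of the substituted carbon at carbon path, and O1-C8 stands at 29% of its change in bond order. Now the swapped pairing, where C5 reaches for C8 and O1 reaches for C9. C5-C8 stands at 30% of its change in bond order at the transition state of the substituted carbon at oxygen path, and O1-C9 stands at 14% of its change in bond order.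

Now the heights of the two saddle points, for two paths that start from the same pair of molecules. Unless something else is named, an energy here is an electronic energy at ωB97M-V/def2-TZVP on geometries from B3LYP-D3(BJ)/def2-SVP in the gas phase, and a barrier is counted from the separated molecules. Side by side on the board, going from the substituted carbon at oxygen path to the substituted carbon at carbon path raises the barrier in electronic energy above the separated molecules at ωB97M-V/def2-TZVP//B3LYP-D3(BJ)/def2-SVP in the gas phase by 1.5 kcal/mol, from 8.4 kcal/mol to 9.9 kcal/mol. On the fork itself, the substituted carbon at oxygen path is favoured over the substituted carbon at carbon path, of the paths computed.

What sets the two saddle points apart? We start with the balance between the two new bonds on each path. C5-C8 is further along than O1-C9 at the transition state of the substituted carbon at oxygen path. On the other path, O1-C8 and C5-C9 are about equally far along at the transition state of the substituted carbon at carbon path. And where do the saddle points lie on the way from the starting molecules to the rings? The transition state is early in both paths.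

Next the charges, beginning with the three-atom unit: the two paths are about the same in the charge on C5 and the charge on O1, all at the transition state. And the two carbons that began as the double bond? The calculation places -0.21 e on C8 at the transition state of the substituted carbon at carbon path and -0.13 e on C9. In the rival optimised structure we find -0.27 e on C8 at the transition state of the substituted carbon at oxygen path and -0.10 e on C9.

The two rings hold the same atoms, joined in a different order, and we can ask how the two products compare. The reaction energy in electronic energy between the separate, relaxed molecules of the two sides at ωB97M-V/def2-TZVP//B3LYP-D3(BJ)/def2-SVP in the gas phase on the substituted carbon at carbon path, -52.6 kcal/mol, is higher than that on the substituted carbon at oxygen path, -57.3 kcal/mol. We close with a second reading of the two barriers: the barrier in electronic energy above the separated molecules at B3LYP-D3(BJ)/def2-SVP in the gas phase on the substituted carbon at oxygen path, 3.0 kcal/mol, is lower than that on the substituted carbon at carbon path, 5.2 kcal/mol.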